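Next to the metal we read the groups straight off the board: `[Pd+:1]([c:2]1ccc2c(c1)c(cn2S(=O)(c1ccccc1)=O)C(OC(C)C)=O)(<-[OH:3][B-:4]([c:5]1ccc(F)cc1)(O)O)<-[P:6](C(C)(C)C)(C(C)(C)C)C(C)(C)C>>[Pd:1]([c:5]1ccc(F)cc1)(<-[OH:3][B:4](O)O)(<-[P:6](C(C)(C)C)(C(C)(C)C)C(C)(C)C)[c:2]1cc2c(n(S(c3ccccc3)(=O)=O)cc2C(=O)OC(C)C)cc1`. On Pd1 we find C2, a ring carbon on the benzene side of an indole, then O3, a hydroxy oxygen that also holds B4, and P6. The indole carries a phenylsulfonyl group on its nitrogen and an isopropyl ester on its pyrrole ring. P6 belongs to tri-tert-butylphosphine. Pd1 bears a positive charge and B4 a negative charge. B4 holds O3, two further hydroxy groups and a fluorophenyl ring through C5, and that ring is the group on the move. At the end of the arrow, boric acid stays on Pd1 through O3. What happens here is a transmetalation from boron to palladium. The drawing leaves several questions open for us. Energies and structures were obtained with OrbMol v2, a neural network potential. Does C5 touch the metal at the start? The drawing leaves it out, but C5 bridges B4 and Pd1 from the start. The angle Pd1-C5-B4 is 83° in the starting form and 76° at the top of the barrier. How far has the ring travelled when we reach the crest? At the top of the barrier Pd1-C5 stands at 2.15 Å; it is 2.34 Å in the starting form and 2.04 Å in the final form. C5-B4 passes from 1.66 Å in the starting form to 2.00 Å at the top of the barrier. Does O3 keep its place on the metal? In the starting form Pd1-O3 is 2.17 Å, at the top of the barrier 2.21 Å. What happens around boron as it lets go? In the starting form the sum of the three oxygen-boron-oxygen angles at B4 is 330°, at the top of the barrier 343°, in the final form 360°. B4-O3 is 1.53 Å in the starting form, 1.46 Å at the top of the barrier and 1.39 Å in the final form. What arrangement does palladium adopt at the crest? At the top of the barrier the four atoms on Pd1 pair off, C5 across from P6 and O3 across from C2. The angle P6-Pd1-C5 is 179° at the top of the barrier and 177° in the final form. Across the whole arrow, we tally the bonds. The bond Pd1-C5 is completed, and C5-B4 is lost. The potential stands in for ωB97M-V with def2-TZVPD. What does the climb cost us? Gas-phase electronic energy is meant, counted from the first minimum. From the starting form we climb a barrier of 10.0 kcal/mol. The path started from a single starting conformer. The second minimum sits 1.8 kcal/mol below the first. From the far side we read off a barrier of 11.8 kcal/mol for the way back. This is one step of the cycle, from a complex taken as already formed.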